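The groups at the reacting atoms can be read off the reaction as drawn, `C[C@H:7]([CH2:1]CC(F)F)[N+:4](C)(C)[O-:8]>>C/[CH:7]=[CH:1]\CC(F)F.C[N:4](C)[OH:8]`. As drawn, from left to right, this step is a Cope elimination. The reactant is an amine oxide with one stereocentre, C7. This carbon bears a methyl group, one hydrogen, the neighbouring carbon C1 and the nitrogen N4. N4 carries a formal positive charge and holds two methyl groups and O8, which carries a formal negative charge. C1 bears H1, a second hydrogen and a methylene group that ends in a difluoromethyl group. The H1-C1 bond breaks, the H1-O8 bond forms and the C7-N4 bond breaks. C1-C7 rises to a double bond. One product is the alkene `C/[CH:7]=[CH:1]\CC(F)F`, with the methyl group on C7 and the methylene group on C1 drawn cis across that double bond. The other is dimethylhydroxylamine, `C[N:4](C)[OH:8]`, in which O8 now bears the former H1 and N4 is neutral. In this class one molecule passes through the saddle point; level, geometries and harmonic frequencies: B3LYP-D3(BJ)/def2-SVP, gas phase; both barriers count from the reactant at its lowest located minimum. No vibration is ever at rest; what all of them keep at absolute zero is the zero-point energy, and its change enters the barrier. The correction of -4.6 kcal/mol carries this step's electronic barrier, 19.2 kcal/mol, to the barrier with zero-point energy, 14.6 kcal/mol. Counted over 86 of the class's steps, the correction has a median of -4.3 kcal/mol; the middle four fifths reach from -4.8 kcal/mol to -3.6 kcal/mol; the step told here lies inside that range. Expect a further step's barrier with zero-point energy to be its electronic barrier less 4.3 kcal/mol, with a margin of 0.7 kcal/mol, as in at least four of five counted steps of the class. For this step the median correction gives 14.9 kcal/mol, the computed barrier 14.6 kcal/mol: a gap of 0.3 kcal/mol, inside the margin. With the geometries unchanged, a better level, ωB97M-V/def2-TZVP, gives this step an electronic barrier of 28.1 kcal/mol.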